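`[CH:1]#[N+:7][CH2-:3].FC(F)(F)OC[C:4]#[CH:6]>>FC(F)(F)OC[C:4]1=[CH:6][CH2:3][N:7]=[CH:1]1`

`[CH:1]#[N+:7][CH2-:3].COC(=O)CC[C:4]#[CH:6]>>COC(=O)CC[C:4]1=[CH:6][CH2:3][N:7]=[CH:1]1`

One class holds both reactions shown: taken from left to right as drawn, either one is a 1,3-dipolar cycloaddition of a nitrile ylide to an alkyne.

The two reactions differ in one group alone: the trifluoromethoxy member carries a trifluoromethoxy group where the (methoxycarbonyl)methyl member carries a (methoxycarbonyl)methyl group. On the left-hand side of each stands the same nitrile ylide, in which N7 lies between C1, a carbon bearing one hydrogen, and C3, a methylene end; the formal positive charge is on N7 and the formal negative charge on C3. Beside it stands a terminal alkyne with the triple bond C4-C6, where C6 bears a hydrogen and C4 bears a methylene carbon. The right-hand side of each is a single molecule without formal charges, built around a five-membered ring of C1, C4, C6, C3 and N7. Two bonds form in both reactions, C1-C4 and C3-C6, and no pair of atoms bonded on the left-hand side stands apart on the right. The triple bond C4-C6 is drawn as a double bond in the ring, and the ylide's triple bond to nitrogen is drawn as a double bond there too. The changed group is attached to the methylene carbon on C4, one atom removed from C4 on both sides: on the alkyne at the left, on the ring at the right.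

One definition serves both members: right-hand side less left-hand side, taken between the separate, relaxed molecules of the two sides; at neither level is a structure relaxed again: reactants and products stand as optimised at B3LYP-D3(BJ)/def2-SVP; a difference of 1.0 kcal/mol or less is too close to call; above that, the lower reaction energy is the more negative or less positive one; what is compared throughout is the electronic reaction energy in the gas phase.

The trifluoromethoxy member has a reaction energy of -95.1 kcal/mol at B3LYP-D3(BJ)/def2-SVP, the (methoxycarbonyl)methyl member one of -92.6 kcal/mol: the trifluoromethoxy member is lower in reaction energy by 2.5 kcal/mol.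

At B3LYP-D3(BJ)/def2-TZVP the reaction energy of the trifluoromethoxy member is -89.5 kcal/mol and that of the (methoxycarbonyl)methyl member -86.8 kcal/mol: the trifluoromethoxy member is lower in reaction energy by 2.7 kcal/mol.

The difference, the (methoxycarbonyl)methyl member's reaction energy less the trifluoromethoxy member's, is itself a reaction energy: that of a formal exchange, the (methoxycarbonyl)methyl member's reaction run forwards and the trifluoromethoxy member's run backwards.

Between B3LYP-D3(BJ)/def2-SVP and B3LYP-D3(BJ)/def2-TZVP the shifts in reaction energy are +5.6 kcal/mol for the trifluoromethoxy member, +5.8 kcal/mol for the (methoxycarbonyl)methyl member; the difference was +2.5 kcal/mol and becomes +2.7 kcal/mol: a change of 0.2 kcal/mol.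

In this class, where 175 pairs of 187 reactions are counted, this change of level shifts a reaction energy by 5.7 kcal/mol and the difference within a pair by 0.3 kcal/mol, median sizes; in eight pairs out of ten the difference changes by at most 0.6 kcal/mol; ranking is possible at B3LYP-D3(BJ)/def2-SVP for 99 pairs: at B3LYP-D3(BJ)/def2-TZVP the ranking comes out the same in 85, opposite in none, too close to call in 14; that count includes this pair.

For one more pair from the class, take the difference as it stands at B3LYP-D3(BJ)/def2-SVP and use that value at B3LYP-D3(BJ)/def2-TZVP: eight pairs out of ten stay within 0.6 kcal/mol; of the 99 ranked pairs the ranking survives in 85; one reaction energy alone shifts by 5.7 kcal/mol in the median, at least double the 0.3 kcal/mol of a difference; what is measured is the change of level, not the error of either level.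

Carried over unchanged, this pair's difference would be off by 0.2 kcal/mol, within the 0.6 kcal/mol allowed; and the trifluoromethoxy member keeps the lower reaction energy from B3LYP-D3(BJ)/def2-SVP to B3LYP-D3(BJ)/def2-TZVP.

How often such an estimate holds was counted on some computed cases of the class; for further cases it may hold less often.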